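Start with the groups you can read off the drawing: `[CH3:4][OH:5].C[C:9](CC(F)(F)F)=[O:6]>>[CH2:4]=[O:5].C[C@@H:9](CC(F)(F)F)[OH:6]`. As drawn, from left to right, this step is an uncatalysed transfer of two hydrogens from an alcohol to a carbonyl group.

What sits at the reacting atoms? The left-hand molecule, `[CH3:4][OH:5]`, is methanol. Its carbon, C4, bears H4 and two further hydrogens, and its oxygen, O5, bears H5. The partner, `C[C:9](=[O:6])CC(F)(F)F`, is a ketone. Its carbonyl carbon, C9, is joined to O6 by a double bond and carries a methyl group and a methylene group. That methylene group carries the trifluoromethyl group, and you find the three fluorines on a carbon two bonds away from C9. Look at C9 and O6 again: neither bears a hydrogen on the left.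

Which bonds must change? Take the hydrogens in turn. H4 starts on carbon and ends on carbon: H4-C4 breaks and H4-C9 forms. H5 starts on oxygen and ends on oxygen: O5-H5 breaks and H5-O6 forms. You can count two bonds that form and two that break. What happens to the two carbon-oxygen bonds? Neither breaks, but each changes its order: C4-O5 rises to a double bond, and C9-O6 drops to a single bond. The methyl, methylene and trifluoromethyl groups keep all their bonds.

And what is new on the right? Methanol has become formaldehyde, `[CH2:4]=[O:5]`, with two hydrogens on C4 and a double bond to O5. The ketone has become the alcohol `C[C@H:9]([OH:6])CC(F)(F)F`: C9 now bears the former H4, O6 bears the former H5, and C9 is drawn with a defined configuration.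

Counted from the separated molecules: electronic energies, gas phase, geometries from B3LYP-D3(BJ)/def2-SVP throughout. Between M06-2X/def2-TZVP and ωB97M-V/def2-TZVP this step's barrier moves by +1.4 kcal/mol: from 30.7 kcal/mol to 32.1 kcal/mol. Over 123 steps of the class, computed alike, that change has a median of +1.3 kcal/mol; its middle eight tenths run from +1.0 kcal/mol to +1.6 kcal/mol: this step lies inside that span. The barrier at M06-2X/def2-TZVP with the class's median added came within 0.3 kcal/mol of the barrier at ωB97M-V/def2-TZVP in eight of ten or more of these steps: allow for as much on a next step of the class. This step's own sum, 32.0 kcal/mol, misses its barrier at ωB97M-V/def2-TZVP by 0.1 kcal/mol: within the allowance; with nothing added the two barriers lie 1.4 kcal/mol apart; this step is itself among the 123 steps counted.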